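What do the two sides of this step look like, bond by bond, and what margin do I keep for a further step of its class?

Start with the groups in the drawing, `CC(C)C/[C:5](=[N:3]\C)[N:2]=[N+:4]=[N-:9]>>CC(C)C[c:5]1[n:3](C)[n:9][n:4][n:2]1`: an isobutyl group sits on C5 and a methyl group sits on N3, and C5 and N3 are joined by a double bond on the left. As drawn, from left to right, this step is an azide-tetrazole ring closure.

The left side is an open chain. C5 also has a single bond to N2, and N2 starts a row of three nitrogens, N2, N4 and N9, joined by double bonds, with a formal positive charge on N4 and a formal negative charge on N9. N9 stands at the end of that row and carries no other group. The right side is a tetrazole, a ring of five atoms, one carbon and four nitrogens, with no formal charges. The new bond is N3-N9, and it closes the ring. The drawing shows no bond gone between any two labelled atoms. In the ring written with localised double bonds, N3-C5 and N2-N4 each drop to a single bond, and C5-N2 rises to a double bond. N3 carries three single bonds, to C5, to N9 and to its methyl group.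

Reaction energies are differences between the reactant and the product, each at its lowest located minimum; electronic energies in the gas phase are used throughout; both levels are run on one set of geometries, from B3LYP-D3(BJ)/def2-SVP. From M06-2X/def2-TZVP to ωB97M-V/def2-TZVP this step's reaction energy goes from -20.1 kcal/mol to -23.0 kcal/mol: a shift of -2.9 kcal/mol. Among the 401 steps counted for this class, shifts run from -2.9 kcal/mol to -2.2 kcal/mol in eight cases of ten, with a median of -2.4 kcal/mol; this step is among those counted and lies at the lower end of that span. With a further step of this class in hand, its reaction energy at M06-2X/def2-TZVP less 2.4 kcal/mol stands for the one at ωB97M-V/def2-TZVP, with a margin of 0.5 kcal/mol, that span's farthest reach from its median; that margin is on the change of level alone. Worked on this step, -20.1 kcal/mol less 2.4 kcal/mol makes -22.5 kcal/mol, where ωB97M-V/def2-TZVP gives -23.0 kcal/mol; the difference, 0.5 kcal/mol, is inside the margin.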